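`CO[c:5]1[cH:7][cH:2]oc(=O)[cH:1]1.C[C:8]#[C:6]C(F)(F)F>>CO[C:5]1=[CH:7][C@H:2]2OC(=O)[C@@H:1]1[C:6](C(F)(F)F)=[C:8]2C`
`CO[c:5]1[cH:7][cH:2]oc(=O)[cH:1]1.C[C:8]#[C:6]Br>>CO[C:5]1=[CH:7][C@@H:2]2OC(=O)[C@H:1]1[C:6](Br)=[C:8]2C`

As drawn, from left to right, either reaction is a Diels-Alder reaction of a 2-pyrone with an alkyne.

Both the trifluoromethyl member and the bromo member start from the same pyrone and react at the same labelled atoms. The pyrone is a six-membered lactone ring with a methoxy group on it. C5 carries the methoxy group, and C7 and C2 each carry a hydrogen. C2 is bonded to the ring oxygen, and C1 is bonded to the carbonyl carbon and to C5. The four carbons C1, C5, C7 and C2 make up the diene, with C1 and C2 at its ends. The partner in each case is an alkyne, with a triple bond between C6 and C8 and a methyl group on C8. Two bonds form: C1-C6 and C2-C8. No bond breaks in the drawing. In the same step C5-C7 rises to a double bond, C1-C5 and C7-C2 each drop to a single bond, and the triple bond C6-C8 drops to a double bond. The one group that is changed sits on C6, directly on a reacting atom: a trifluoromethyl group in the trifluoromethyl member, a bromine atom in the bromo member. Each product is a bridged bicycle with a new six-membered carbon ring. The ring oxygen and the carbonyl carbon stay in place as a bridge between C1 and C2.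

The level and the medium stay the same throughout: B3LYP-D3(BJ)/def2-SVP, in the gas phase; one set of geometries, from B3LYP-D3(BJ)/def2-SVP, serves both kinds of energy, and the harmonic frequencies come from there too; either member's barrier starts from the separated molecules; at 1.0 kcal/mol or less a gap counts as too close to call; for the free energies every molecule counts as an ideal gas at 1 atm and 298.15 K; from two separated molecules a barrier in free energy also counts the free motion that is lost when the two move as one at the saddle point, which the electronic energy leaves out.

In electronic energy, the trifluoromethyl member has a barrier of 19.7 kcal/mol and the bromo member one of 23.2 kcal/mol: the trifluoromethyl member has the lower barrier, by 3.5 kcal/mol.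

The barriers in free energy are 33.7 kcal/mol for the trifluoromethyl member and 36.0 kcal/mol for the bromo member; between the two lies a gap of 2.3 kcal/mol, the trifluoromethyl member being the lower.

The change from electronic energy to free energy moves the trifluoromethyl member's barrier by +14.0 kcal/mol and the bromo member's by +12.8 kcal/mol; the gap, the bromo member's barrier less the trifluoromethyl member's, goes from +3.5 kcal/mol to +2.3 kcal/mol: a move of 1.2 kcal/mol.

Taking the counted pairs of the class together, 533 pairs of 315 reactions, the sizes of the moves have these medians: 13.3 kcal/mol for a barrier, 0.6 kcal/mol for a gap; for eight of ten gaps the move is 1.9 kcal/mol or less; of the 344 pairs whose gap is called in electronic energy, the order in free energy is the same in 265, the reverse in 4 and too close to call in 75; the count takes in this pair too.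

As for a further pair of this class, carry the gap over from electronic energy to free energy unchanged and allow 1.9 kcal/mol, which covers eight cases of ten; a barrier by itself moves by 13.3 kcal/mol in the median, at least twice as far as a gap (0.6 kcal/mol); what is counted is what the change of the kind of energy does to a pair's gap, not the error of the harmonic treatment.

With 1.2 kcal/mol, the move of this pair's gap lies within the allowance of 1.9 kcal/mol; the trifluoromethyl member has the lower barrier in electronic energy and in free energy alike: the order holds.

How often such an estimate holds was counted on some computed cases of the class; for further cases it may hold less often.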